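Let us begin with the bonds. Between `Br[c:5]1[cH:1][cH:2]o[cH:7]1` and `COC(=O)[C:3](Cl)=[CH2:9]`, C2-C9 forms and C7-C3 forms. Look at where these atoms sit. C2 and C7 are the two ring carbons next to the oxygen of the five-membered ring, and C5, which carries the bromine, is joined to C7. C3 holds both the chlorine and the ester group, while C9 is the methylene end of the alkene. What happens to the bonds already there? C2-C1 drops to a single bond, C5-C7 drops to a single bond, C9-C3 drops to a single bond, and C1-C5 rises to a double bond. The result is `COC(=O)[C@@:3]1(Cl)[C@@H:7]2O[C@@H:2]([CH:1]=[C:5]2Br)[CH2:9]1`, in which the oxygen bridges C2 and C7. At the transition state the reacting atoms form a ring of six atoms, and the arrangement is endo.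

Now you can put the questions. How high is the saddle point above the starting molecules? And does one number answer that, or does the answer depend on who is asked?

Before any energy you need a convention: the level is ωB97M-V/def2-TZVP//B3LYP-D3(BJ)/def2-SVP in the gas phase and the energies are given in electronic energy, unless something else is named; a barrier is counted from the separated molecules. With that settled, this step has a barrier in electronic energy above the separated molecules at ωB97M-V/def2-TZVP//B3LYP-D3(BJ)/def2-SVP in the gas phase that comes to 17.7 kcal/mol.

What do other levels say about the very same geometries? You can set them side by side: keeping the structures of the saddle point and of the minima on both sides as B3LYP-D3(BJ)/def2-SVP gave them, the barrier in electronic energy above the separated molecules in the gas phase is 13.1 kcal/mol at B3LYP-D3(BJ)/def2-SVP, 23.4 kcal/mol at B3LYP/6-31G(d), 17.8 kcal/mol at M06-2X/def2-TZVP, 20.2 kcal/mol at ωB97X-D/def2-TZVP and 17.7 kcal/mol at ωB97M-V/def2-TZVP.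

Next, take each against the level that supplied the geometries. In the calculation, going from B3LYP-D3(BJ)/def2-SVP to M06-2X/def2-TZVP//B3LYP-D3(BJ)/def2-SVP, in electronic energy in the gas phase, raises the barrier, counted from the separated molecules, by 4.7 kcal/mol. Change the functional again, and going from B3LYP-D3(BJ)/def2-SVP to ωB97X-D/def2-TZVP//B3LYP-D3(BJ)/def2-SVP, in electronic energy in the gas phase, raises the barrier, counted from the separated molecules, by 7.1 kcal/mol. One comparison remains for you, and here going from B3LYP-D3(BJ)/def2-SVP to B3LYP/6-31G(d)//B3LYP-D3(BJ)/def2-SVP, in electronic energy in the gas phase, raises the barrier, counted from the separated molecules, by 10.3 kcal/mol.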